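Which bonds change when these two molecules meet, and how high is the barrier of the step?

Begin with the groups at the reacting atoms, which can be read off the drawing: `[CH:6]#[N+:1][CH2-:3].N#C[C:9]1=[CH:7]CCC1>>N#C[C@:9]12CCC[C@H:7]1[CH2:3][N:1]=[CH:6]2`. As drawn, from left to right, this step is a 1,3-dipolar cycloaddition of a nitrile ylide to an alkene.

In the ylide, C6 carries one hydrogen and a triple bond to N1, and N1 bears the formal positive charge. N1 is also bonded to C3, a methylene end with the formal negative charge. The alkene partner is a ring of five carbons. One of its two alkene carbons, C9, carries the cyano group and a ring methylene; the other, C7, carries one hydrogen and a ring methylene.

Two bonds form. C6-C9 joins the hydrogen-bearing end of the ylide to the carbon with the cyano group, and C3-C7 joins the methylene end to the carbon with the hydrogen. C9-C7 drops to a single bond. The triple bond of the ylide becomes a double bond in the product, and the drawing there shows no formal charge. C9, C7, C3, N1 and C6 make up a new ring of five atoms, fused to the carbon ring along the edge between C9 and C7.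

Every barrier here is an electronic energy at B3LYP-D3(BJ)/def2-SVP; a solvent model enters by single points alone, on the geometries optimised in the gas phase; barriers are heights above the separated molecules. This step's barrier stands at 2.5 kcal/mol in the gas phase and at 3.1 kcal/mol in a conductor-like polarizable continuum model of acetonitrile; that makes a shift of +0.6 kcal/mol. Taking the 166 counted steps of the class together, a median shift of +1.8 kcal/mol is found, and a span of +0.8 kcal/mol to +2.7 kcal/mol for eight of ten; this step is one of the counted; it lies below that span. With a further step of the class in view, its barrier in the gas phase plus 1.8 kcal/mol stands for the one in the conductor-like model of acetonitrile; the margin on that is 1.0 kcal/mol, the span's greatest distance from the median; what the margin covers is the shift's spread among the counted steps, not a model's error; the margin of this class is larger than half of its median shift (1.0 kcal/mol against 1.8 kcal/mol): in eight of ten counted steps the barrier shifts the same way, by +0.8 kcal/mol at one end and +2.7 kcal/mol at the other. With this step's own numbers the rule reads 2.5 kcal/mol plus 1.8 kcal/mol, or 4.3 kcal/mol; the calculation in the conductor-like model of acetonitrile gives 3.1 kcal/mol, and that leaves 1.2 kcal/mol, outside the margin; with nothing added the gap would be 0.6 kcal/mol: on this step the rule does worse than leaving the barrier as it is.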